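`C1CCC([C:9]([CH:8]=[C:10]=[O:2])=[O:6])C1.[CH:3]#[CH:7]>>C1CCC([c:9]2[cH:8][c:10](=[O:2])[cH:7][cH:3][o:6]2)C1`

`CC(=O)OC[C:9](=[O:6])[CH:8]=[C:10]=[O:2].[CH:3]#[CH:7]>>CC(=O)OC[c:9]1[o:6][cH:3][cH:7][c:10](=[O:2])[cH:8]1`

One class holds both reactions shown: taken from left to right as drawn, either one is a [4+2] cycloaddition of an alpha-oxoketene with an alkyne to a 4H-pyran-4-one.

The single change between the two structures is the group on C9: a cyclopentyl ring in the cyclopentyl member, an acetoxymethyl group in the acetoxymethyl member. On the left-hand side of each reaction stand two molecules, the alpha-oxoketene and the alkyne, acetylene. The ketene chain runs from the ketone carbon C9, with its oxygen O6, through C8 to the ketene carbon C10, which carries O2; acetylene brings C3 and C7. On the right-hand side stands one molecule, built around a six-membered ring. Going round it, the atoms are O6, C3, C7, C10, C8 and C9, with O2 as the ketone oxygen on C10. The right-hand side has two bonds that the left-hand side lacks, O6-C3 and C10-C7. No bond is gone altogether. As drawn, O6-C9 and C8-C10 each drop to a single bond, C3-C7 is triple on the left-hand side and double on the right-hand side, and C9-C8 rises to a double bond. The varied group sits directly on C9, an atom whose bonds change, on both sides: on the ketone carbon on the left, on the ring carbon beside O6 on the right. The cyclopentyl member joins it through a ring carbon, the acetoxymethyl member through its methylene carbon, with the ester atoms further off.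

The level B3LYP-D3(BJ)/def2-SVP and electronic energy are common to the four reaction energies; the same structures, those optimised in the gas phase, are used in both media; lower means more negative or less positive, and a lower member is named only where the two differ by more than 1.0 kcal/mol; for both members the reaction energy is taken between the separate, relaxed molecules of the two sides, right-hand side less left-hand side. In the gas phase the cyclopentyl member shows a reaction energy of -64.3 kcal/mol, the acetoxymethyl member one of -61.4 kcal/mol: the cyclopentyl member is lower in reaction energy by 2.9 kcal/mol. The cyclopentyl member's reaction energy in a conductor-like polarizable continuum model of acetonitrile amounts to -63.6 kcal/mol, the acetoxymethyl member's to -61.0 kcal/mol: a difference of 2.6 kcal/mol, and the cyclopentyl member lies lower. The acetoxymethyl member's reaction energy less the cyclopentyl member's equals the energy of an exchange on paper, in which the acetoxymethyl member's reaction runs forwards and the cyclopentyl member's backwards. On going from the gas phase to the conductor-like model of acetonitrile the reaction energy of the cyclopentyl member shifts by +0.7 kcal/mol, the one of the acetoxymethyl member by +0.4 kcal/mol: the difference goes from +2.9 kcal/mol to +2.6 kcal/mol, a change of 0.3 kcal/mol. In this class, where 333 pairs of 229 reactions are counted, the median sizes are 0.9 kcal/mol for the shift of a reaction energy and 0.4 kcal/mol for the change of a difference; in eight pairs out of ten the change stays at 1.1 kcal/mol or less; a lower member is named in the gas phase in 217 pairs; in the conductor-like model of acetonitrile that member stays lower in 196, gives way in 1, and the call is too close in 20; this pair is part of that count. For a pair of the class that was not counted, take the difference as it stands in the gas phase and use that value in the conductor-like model of acetonitrile: eight pairs out of ten stay within 1.1 kcal/mol; the lower member stays the lower in 196 of 217 pairs that can be ranked; for a single reaction energy the median shift is 0.9 kcal/mol, two times the difference's 0.4 kcal/mol or more; agreement between the two settings is counted; the accuracy of the continuum model is a separate matter. Carried over unchanged, this pair's difference would be off by 0.3 kcal/mol, within the 1.1 kcal/mol allowed; in the gas phase as in the conductor-like model of acetonitrile, the lower reaction energy belongs to the cyclopentyl member.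

How often such an estimate holds was counted on some computed cases of the class; for further cases it may hold less often.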